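The exam question asks for the step `C[B:2](C)[CH2:7][C:1](c1ccc([N+](=O)[O-])cc1)=[O:6]>>C[B:2](C)[O:6][C:1](c1ccc([N+](=O)[O-])cc1)=[CH2:7]` to be followed along its path, from the reactant end to the product end. The bond B2-O6 has to form and the bond B2-C7 has to break. On the left of the arrow, B2 carries two methyl groups and is bonded to the methylene carbon C7. C7 is bonded to the carbonyl carbon C1, and C1 holds O6 by a double bond. C1 also bears a benzene ring with a nitro group at the position para to C1. On the right of the arrow, B2 carries the same two methyl groups and is bonded to O6, and O6 is bonded to C1. C7 is now a methylene end. The boron atom B2 has three bonds on either side of the arrow: two to methyl carbons and a third, to C7 on the left and to O6 on the right. The skeleton between them changes as well: C7-C1 rises to a double bond, and C1-O6 drops to a single bond. The benzene ring and its nitro group stay on C1 on both sides of the arrow. The step drawn here, read from left to right, is a 1,3-shift of boron from carbon to oxygen in an alpha-boryl ketone.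

Two conventions come in here. What follows is electronic energy at B3LYP-D3(BJ)/def2-SVP in the gas phase wherever nothing else is named, with each barrier counted from the minimum at the reactant end of the path. By bond order is meant the Wiberg bond order in the IAO basis, by charge the IAO charge. The path has a single stage. Along it, the atom to look at is B2, with its bonds to O6 and C7. 25% into the stretch of the path in which the bonds change, the electronic energy at B3LYP-D3(BJ)/def2-SVP in the gas phase stands at 6.2 kcal/mol above the minimum at the reactant end of the path; B2-O6 is 1.85 Å long (bond order 0.42), B2-C7 is 1.67 Å long (0.85). Where does the transition state lie? The transition state comes at 40% of the stretch of the path in which the bonds change. What do B2-O6 and B2-C7 look like at that saddle point? 40% into the stretch of the path in which the bonds change, the electronic energy at B3LYP-D3(BJ)/def2-SVP in the gas phase stands at 8.8 kcal/mol above the minimum at the reactant end of the path; B2-O6 is 1.58 Å long (bond order 0.70), B2-C7 is 1.87 Å long (0.56). How high is the climb to it? In the calculation, the climb comes out as an 8.8 kcal/mol barrier in electronic energy above the minimum at the reactant end of the path at B3LYP-D3(BJ)/def2-SVP in the gas phase. Beside it stands a 7.6 kcal/mol barrier in electronic energy above the minimum at the reactant end of the path at ωB97M-V/def2-TZVP//B3LYP-D3(BJ)/def2-SVP in the gas phase. How far have the forming and breaking bonds come at the transition state? The two forming and breaking bonds have made 50% of their change in bond order at the transition state, on average: by that measure (under 40% early, over 60% late) it is central; where it lies on the way, in per cent of the stretch, is another measure.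

Then B2-O6 and B2-C7 are again the bonds to look at. 100% into the stretch of the path in which the bonds change, the electronic energy at B3LYP-D3(BJ)/def2-SVP in the gas phase stands at 12.0 kcal/mol below the minimum at the reactant end of the path; B2-O6 is 1.40 Å long (bond order 1.07), B2-C7 is 2.84 Å long (0.02). At 100% of that stretch the path is not yet at its end: the energy there lies 7.3 kcal/mol above the minimum at the product end of the path. For the step as drawn, the calculation gives a reaction energy of -19.3 kcal/mol in electronic energy between the minima at the two ends of the path at B3LYP-D3(BJ)/def2-SVP in the gas phase.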